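`C[c:9]1o[c:5](C)[cH:3][cH:7]1.COC[C:8](C)=[S:4]`

C9-C8 and C5-S4 are the bonds to ask about, made or broken, in `C[c:9]1o[c:5](C)[cH:3][cH:7]1.COC[C:8](C)=[S:4]>>COC[C@:8]1(C)[C@@:9]2(C)O[C@:5](C)([CH:3]=[CH:7]2)[S:4]1`.

As drawn, from left to right, this step is a hetero-Diels-Alder reaction of a diene with a thiocarbonyl compound.

Which bonds are new, and which are gone? C9-C8 and C5-S4 are both new on the product side, and neither stands in a reactant. No link between two atoms is gone from the drawing: C8-S4 drops to a single bond.

What is the molecule with the ring? `C[c:9]1[cH:7][cH:3][c:5](C)o1` is a furan, a five-membered ring of one oxygen and the carbons C9, C7, C3 and C5. C9 and C5 flank the oxygen, and each bears a methyl group; C7 and C3 each bear one hydrogen. C9-C7 and C3-C5 drop to single bonds, and C7-C3 rises to a double bond.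

What is its partner? `COC[C:8](C)=[S:4]` is a thioketone. S4 is double-bonded to C8, which bears a methyl group and a methoxymethyl group.

What is the product? `COC[C@@:8]1(C)[S:4][C@@:5]2(C)[CH:3]=[CH:7][C@:9]1(C)O2` is a bicycle with C9 and C5 as bridgeheads. Three bridges link them: the ring oxygen, the C7-C3 alkene and the C8-S4 unit. C9, C7, C3, C5, S4 and C8 make up a six-membered ring, and the product is drawn with a defined configuration at C8, C9 and C5.

The geometries come from B3LYP-D3(BJ)/def2-SVP and stay the same at both levels; electronic energies in the gas phase are used throughout; a reaction energy is the difference between the separate, relaxed molecules of the two sides.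

At B3LYP/def2-SVP this step's reaction energy is 1.2 kcal/mol; at B3LYP-D3(BJ)/def2-SVP it is -10.9 kcal/mol; the shift is -12.1 kcal/mol; so the reaction energy changes sign with the level.

In this class, with 160 steps counted, the shift has a median of -11.5 kcal/mol, eight of ten from -14.2 kcal/mol to -7.9 kcal/mol; among those counted, this step lies inside that span.

For a further step in this class, take 11.5 kcal/mol off its reaction energy at B3LYP/def2-SVP to estimate the one at B3LYP-D3(BJ)/def2-SVP; 3.6 kcal/mol is the margin, that span's farthest reach from its median; such a margin covers the move from one level to the other and says nothing of the error left at the second.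

This step by the rule: 1.2 kcal/mol less 11.5 kcal/mol comes to -10.3 kcal/mol; the value computed at B3LYP-D3(BJ)/def2-SVP is -10.9 kcal/mol; the difference, 0.6 kcal/mol, is inside the margin; the rule aside, 12.1 kcal/mol separates the value at B3LYP/def2-SVP from the value at B3LYP-D3(BJ)/def2-SVP.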